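Student: Which bonds have to be made and broken to get from the left side to the right side of `CC(C)C/[C:3]([CH:2]=[CH2:6])=[CH:9]/[CH:7]=[C:8]=O>>CC(C)C[C:3]1=[CH:2][CH2:6][C:8](=O)[CH:7]=[CH:9]1`?

Tutor: The drawing breaks no bond outright, and the one bond made is C8-C6. C8 is the central carbon of the ketene group, and C6 is the terminal methylene carbon of the vinyl group. The left-hand molecule is a single open chain, with the ketene group at one end and the vinyl group at the other. The right-hand molecule is a six-membered carbon ring that holds a ketone at C8. The step drawn here, read from left to right, is a six-electron ring closure of a dienylketene to a cyclohexa-2,4-dienone. As drawn, C8-C7 drops to a single bond, C9-C3 drops to a single bond, and C2-C6 drops to a single bond. C7-C9 rises to a double bond, and so does C3-C2. Going round the new ring, the atoms run C3, C2, C6, C8, C7, C9. In the open chain, the C9-C3 double bond is drawn with C7 and C2 cis to each other. At the new bond, C8 carries its oxygen and C6 carries two hydrogens. The one substituent on the ring is the isobutyl group on C3, which stands two bonds from C6. Everything here is at B3LYP-D3(BJ)/def2-SVP in the gas phase, the geometries and harmonic frequencies too; the class is one in which one molecule becomes another; a reaction energy here is the product side's energy less the reactant side's, taken between the reactant and the product, each at its lowest located minimum; each species counts as an ideal gas at 1 atm, 298.15 K. In electronic energy the reaction energy is -26.2 kcal/mol, in free energy -23.4 kcal/mol: this step's correction comes to +2.8 kcal/mol. By itself the entropy term is +1.8 kcal/mol: no molecule is gained or lost, so little free motion is traded for vibration or back; the rest of the correction, +1.0 kcal/mol, is zero-point energy and thermal enthalpy. For the 14,077 computed steps of whatever class in which one molecule becomes another, the largest with 26 non-hydrogen atoms, the median of the corrections is 0.0 kcal/mol and four in five fall between -1.7 kcal/mol and +2.8 kcal/mol; for a step whose class is not counted, that gives: the electronic reaction energy as it stands, margin 2.8 kcal/mol. +3.4 kcal/mol is the median correction of 127 counted steps of this one class; four in five of them lie from +2.6 kcal/mol to +4.3 kcal/mol; the step told here stands inside that range. The reaction energy in free energy of a further step of this class is estimated by its electronic reaction energy plus 3.4 kcal/mol, the margin being 0.9 kcal/mol (how far that range reaches from its median); the two margins come from how far the corrections scatter; the error of the level itself is in neither. This step by the coarser rule: -26.2 kcal/mol unchanged, against -23.4 kcal/mol from the calculation, a gap of 2.8 kcal/mol, inside that rule's margin of 2.8 kcal/mol. Worked with the class's median, -26.2 kcal/mol plus 3.4 kcal/mol comes to -22.8 kcal/mol, 0.6 kcal/mol from the computed -23.4 kcal/mol, inside the class's margin of 0.9 kcal/mol; the nearer estimate is the class's.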